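Six atoms make up the ring in which the bonds change, and the step as drawn names them: `C[C@H:7]([CH:4]=[CH2:5])[CH2:3][C:1](c1ccccc1)=[CH2:8]>>C/[CH:7]=[CH:4]\[CH2:5][CH2:8][C:1](c1ccccc1)=[CH2:3]`. Going round the ring, they are C5, C4, C7, C3, C1 and C8, and at the saddle point this ring is a chair. Reading the labels, C5-C8 forms and C7-C3 breaks. C4-C7 rises to a double bond, and C3-C1 rises to a double bond. C5-C4 drops to a single bond, and C1-C8 drops to a single bond. The phenyl group stays on C1 and the methyl group on C7. The step drawn here, read from left to right, is a Cope rearrangement.

How high is the climb to the saddle point, and what does that number mean? One saddle point can carry several barriers, all of them correct. Three things are open: where the count starts, which level gives the energies, and what surrounds the molecule. Unless something else is named, an energy here is an electronic energy at ωB97M-V/def2-TZVP on geometries from B3LYP-D3(BJ)/def2-SVP in the gas phase, and a barrier is counted from the reactant at its lowest located minimum. The molecule reaches the saddle point over a 37.4 kcal/mol barrier in electronic energy above the reactant at its lowest located minimum at ωB97M-V/def2-TZVP//B3LYP-D3(BJ)/def2-SVP in the gas phase.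

Where else can the count start? The path itself begins in a minimum at its reactant end, and that minimum is a starting point of its own. That start carries a 35.7 kcal/mol barrier in electronic energy above the minimum at the reactant end of the path at ωB97M-V/def2-TZVP//B3LYP-D3(BJ)/def2-SVP in the gas phase.

What happens when the geometries stay as they are and the energy comes from other levels? On the geometries optimised at B3LYP-D3(BJ)/def2-SVP, the saddle point's and those of the minima on both sides, the barrier in electronic energy above the reactant at its lowest located minimum in the gas phase comes to 30.9 kcal/mol at B3LYP-D3(BJ)/def2-SVP, 33.3 kcal/mol at B3LYP/6-31G(d), 34.0 kcal/mol at M06-2X/6-311+G(d,p), 36.1 kcal/mol at ωB97X-D/def2-TZVP and 37.4 kcal/mol at ωB97M-V/def2-TZVP. Each of these can then be set against the level of the geometries themselves. In the first comparison, set against B3LYP-D3(BJ)/def2-SVP, B3LYP/6-31G(d)//B3LYP-D3(BJ)/def2-SVP raises the barrier, counted from the reactant at its lowest located minimum, by 2.4 kcal/mol, both in electronic energy in the gas phase. In the second, set against B3LYP-D3(BJ)/def2-SVP, M06-2X/6-311+G(d,p)//B3LYP-D3(BJ)/def2-SVP raises the barrier, counted from the reactant at its lowest located minimum, by 3.1 kcal/mol, both in electronic energy in the gas phase. In the third, set against B3LYP-D3(BJ)/def2-SVP, ωB97X-D/def2-TZVP//B3LYP-D3(BJ)/def2-SVP raises the barrier, counted from the reactant at its lowest located minimum, by 5.2 kcal/mol, both in electronic energy in the gas phase.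

What does a surrounding continuum do to the barrier? Two solvents are at hand, each with two continuum models. For the first solvent, going from the gas phase to a conductor-like polarizable continuum model of toluene at B3LYP-D3(BJ)/def2-SVP, in electronic energy, moves the barrier, counted from the reactant at its lowest located minimum, by 0.1 kcal/mol, which counts as about the same, and going from the gas phase to the SMD (solvation model based on density) continuum model of toluene at B3LYP-D3(BJ)/def2-SVP, in electronic energy, lowers the barrier, counted from the reactant at its lowest located minimum, by 1.1 kcal/mol. For the second solvent, going from the gas phase to a conductor-like polarizable continuum model of acetonitrile at B3LYP-D3(BJ)/def2-SVP, in electronic energy, moves the barrier, counted from the reactant at its lowest located minimum, by 0.3 kcal/mol, which counts as about the same, and going from the gas phase to the SMD (solvation model based on density) continuum model of acetonitrile at B3LYP-D3(BJ)/def2-SVP, in electronic energy, lowers the barrier, counted from the reactant at its lowest located minimum, by 1.5 kcal/mol.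

Where does the step lead? The path ends at `[CH2:3]=[C:1]([CH2:8][CH2:5]/[CH:4]=[CH:7]\C)c1ccccc1`, with the C5-C8 bond in place and the double bonds now at C4-C7 and C3-C1. The path shows a reaction energy in electronic energy between the minima at the two ends of the path at B3LYP-D3(BJ)/def2-SVP in the gas phase that comes to -3.7 kcal/mol. The step shows a reaction energy in electronic energy between the minima at the two ends of the path at ωB97M-V/def2-TZVP//B3LYP-D3(BJ)/def2-SVP in the gas phase that comes to -3.0 kcal/mol.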